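A: The bond to make in `C[N+:2]([C-:7](c1cc(F)cc(F)c1)[CH:6]=[CH2:4])=[CH2:1]>>C[N:2]1[C:7](c2cc(F)cc(F)c2)=[CH:6][CH2:4][CH2:1]1` is C1-C4. As drawn, nothing has to break outright.

B: And the bonds that stay between the same atoms?

A: N2-C1 drops to a single bond. C6-C4 drops to a single bond. C7-C6 rises to a double bond.

B: Where do those atoms sit in the reactant `C=C[C-](c1cc(F)cc(F)c1)[N+](=C)C`?

A: C1 is the methylene end on N2, the nitrogen with the formal positive charge. C7 carries the formal negative charge, the difluorophenyl ring and the vinyl group, whose outer carbon is C4. The nitrogen also bears a methyl group.

B: And the product `CN1CCC=C1c1cc(F)cc(F)c1`?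

A: It holds a five-membered ring and carries no formal charges. The difluorophenyl ring stays on C7, now a ring carbon.

As drawn, from left to right, this step is a 1,5-electrocyclisation of a C-vinyl azomethine ylide.

B: That leaves the energy. How high is the saddle point between these two structures, and counted from where? Does one number describe it?

A: Take the convention next: barriers are counted from the reactant at its lowest located minimum; unless something else is named they are given in electronic energy, in the gas phase, at ωB97M-V/def2-TZVP//B3LYP-D3(BJ)/def2-SVP. For this saddle point the calculation finds a 9.1 kcal/mol barrier in electronic energy above the reactant at its lowest located minimum at ωB97M-V/def2-TZVP//B3LYP-D3(BJ)/def2-SVP in the gas phase.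

B: The path itself ends on a minimum at the reactant side. What does the count give from there?

A: That minimum is a starting point of its own, and the same saddle point has a 7.2 kcal/mol barrier in electronic energy above the minimum at the reactant end of the path at ωB97M-V/def2-TZVP//B3LYP-D3(BJ)/def2-SVP in the gas phase.

B: Now keep the structures as they are and change the level. What comes out?

A: With the saddle point and the minima on both sides kept as optimised at B3LYP-D3(BJ)/def2-SVP, the barrier in electronic energy above the reactant at its lowest located minimum in the gas phase comes to 10.7 kcal/mol at B3LYP-D3(BJ)/def2-SVP, 10.6 kcal/mol at B3LYP/6-31G(d), 10.6 kcal/mol at M06-2X/6-31G(d) and 9.1 kcal/mol at ωB97M-V/def2-TZVP.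

B: How large is each shift against the level that produced the geometries?

A: Going from B3LYP-D3(BJ)/def2-SVP to B3LYP/6-31G(d)//B3LYP-D3(BJ)/def2-SVP, in electronic energy in the gas phase, moves the barrier, counted from the reactant at its lowest located minimum, by 0.1 kcal/mol, which counts as about the same. In the second comparison, going from B3LYP-D3(BJ)/def2-SVP to M06-2X/6-31G(d)//B3LYP-D3(BJ)/def2-SVP, in electronic energy in the gas phase, moves the barrier, counted from the reactant at its lowest located minimum, by 0.1 kcal/mol, which counts as about the same.

B: Where does the step lead once the ring is closed?

A: The step shows a reaction energy in electronic energy between the minima at the two ends of the path at B3LYP-D3(BJ)/def2-SVP in the gas phase that comes to -40.5 kcal/mol. The step has a reaction energy in electronic energy between the minima at the two ends of the path at ωB97M-V/def2-TZVP//B3LYP-D3(BJ)/def2-SVP in the gas phase that comes to -48.0 kcal/mol.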